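I start with what the forecaster could see, and what not. It saw two drawn molecules, the list of bonds that change, and the question. It saw no energy, no length, no bond order. I put myself in the same seat.

The reaction as drawn is `N#C[C:5]#[N+:9][O-:8].O=C1C=CC(=O)[CH:2]=[C:1]1F>>N#C[C:5]1=[N:9][O:8][C@H:2]2C(=O)C=CC(=O)[C@@:1]12F`. To fix the names: partner A is `N#C[C:5]#[N+:9][O-:8]`, which bears C5, O8 and N9, and partner B is `O=C1C=CC(=O)[C:1](F)=[CH:2]1`, which bears C1 and C2. Partner A is a short chain. A cyano group sits on C5, then comes N9 with a formal positive charge, then O8 with a formal negative charge. Partner B is a six-membered ring with two carbonyl groups and two ring double bonds. One of these double bonds is C1-C2. C1 bears the fluorine and C2 bears a hydrogen.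

What must happen? C5-C1 forms. O8-C2 forms. Nothing breaks. In the drawn product C5, N9, O8, C2 and C1 make a new ring, fused to the old one.

Now the forecaster's reasoning. The forecaster reasoned that the cyano group would pull electron density out of the chain and make it a poor donor. The forecaster thought that the ring with its two carbonyl groups was itself short of electrons, and that the fluorine would polarize the double bond further. Two such partners should pair their frontier orbitals badly, so it expected a barrier above that of an addition to a simple alkene. It also expected an entropic cost for tightening two partners into one ring-forming arrangement. On the lengths, the forecaster argued that the carbon end of the chain would bond ahead of the oxygen end, because it pictured that carbon as the softer terminus. The forecaster judged that the fluorine-bearing carbon would be the more electrophilic end of the double bond, and that this would reinforce the ordering. It therefore expected the carbon-carbon contact to be the shorter of the two. The forecaster pictured both contacts beyond bonding range yet inside van der Waals contact, and it concluded that the transition state would be central.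

Now I go through the calculation, one item at a time. Geometry comes before energy. At the saddle point the reacting atoms form a ring of five atoms, and the vibrational analysis shows a single imaginary frequency of 440i cm-1. I look at the carbon-carbon contact. The optimised structure has C5-C1 measuring 2.13 Å at the transition state. The forecast of 2.20 Å for C5-C1 was 0.07 Å too long, which counts as a hit. Next the oxygen end. There I find O8-C2 measuring 2.26 Å. On this second length, the forecast of 2.45 Å for O8-C2 was 0.19 Å too long. For scale I note where both contacts finish: C5-C1 measuring 1.52 Å at the product end of the path and O8-C2 measuring 1.46 Å.

Now the height of the climb. I need a convention, and I state it once: the level is ωB97M-V/def2-TZVP//B3LYP-D3(BJ)/def2-SVP in the gas phase and the energies are given in free energy (harmonic, 1 M), unless something else is named; a barrier is counted from the complex of the two partners. I begin with the plain electronic bookkeeping between the two molecules. The 23.2 kcal/mol of electronic energy to distort partner A, the 6.8 kcal/mol of electronic energy to distort partner B and the electronic interaction energy of -16.1 kcal/mol between them add up to the barrier of 13.9 kcal/mol in electronic energy above the separated molecules at B3LYP-D3(BJ)/def2-SVP in the gas phase. Then the reaction as a whole, which comes out with a -28.9 kcal/mol reaction energy in free energy (harmonic, 1 M) between the minima at the two ends of the path at ωB97M-V/def2-TZVP//B3LYP-D3(BJ)/def2-SVP in the gas phase. Then the quantity that was asked for. The calculation gives a barrier of 22.6 kcal/mol in free energy (harmonic, 1 M) above the complex of the two partners at ωB97M-V/def2-TZVP//B3LYP-D3(BJ)/def2-SVP in the gas phase. As for that number, the blind forecast of 17.0 kcal/mol for the barrier in free energy (harmonic, 1 M) above the complex of the two partners at ωB97M-V/def2-TZVP//B3LYP-D3(BJ)/def2-SVP in the gas phase was 5.6 kcal/mol too low.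

One question is left. Where on the way does the saddle point sit? For this I need bond orders, and a word on what they mean: by bond order is meant the Wiberg bond order in the IAO basis, by charge the IAO charge, at B3LYP-D3(BJ)/def2-SVP. I take the new bonds one by one. C5-C1 stands at 34% of its change in bond order at the transition state. O8-C2 stands at 27% of its change in bond order. As a single figure, the two forming bonds have made 31% of their change in bond order on average. The old double bond of partner B appears as C1-C2 with a bond order of 1.44. The blind forecast that the transition state would be central does not hold: the transition state is early.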